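Bonds to make and unmake in `O=[C:7]=[CH2:5].N#C[C:2]#[CH:9]>>N#C[C:2]1=[CH:9][CH2:5][C:7]1=O`: C5-C9 forms and C7-C2 forms, and nothing breaks outright. C5-C7 drops to a single bond. C2-C9 is triple on the left as drawn and double on the right, so it drops to a double bond.

Now the partners, atom by atom. `[CH2:5]=[C:7]=O` is a row of three heavy atoms: the methylene end C5, the middle carbon C7, and an oxygen on C7. C7 carries two double bonds, one to C5 and one to oxygen. `[CH:9]#[C:2]C#N` is a row of four heavy atoms: C9 with its one hydrogen, C2, and the cyano group on C2.

The pairing as drawn: C5 goes to the hydrogen-bearing C9, and C7 goes to the cyano-bearing C2. That closes a four-membered ring of C2, C9, C5 and C7 in `N#CC1=CCC1=O`, and every atom of both partners ends up in this one molecule.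

Quick valence check around the ring in the product. C7 has its double bond to oxygen and single bonds to C5 and C2. C5 has two hydrogens and single bonds to C7 and C9. C9 has its hydrogen, a single bond to C5 and a double bond to C2. C2 has that double bond, a single bond to C7 and the cyano group. Each ring carbon has four bonds, and the cyano group is drawn the same on both sides.

All four changes belong to one step, with one saddle point between the complex of the partners and the product. How high is that saddle point?

No structure was relaxed in a solvent: each number there rests on single points at the gas-phase geometries and is set against the gas phase; energies are electronic, at B3LYP-D3(BJ)/def2-SVP, the barrier counted from the complex of the two partners; 0.5 kcal/mol or less counts as about the same. For this saddle point the calculation gives a barrier of 33.2 kcal/mol in the gas phase. Acetonitrile lowers the barrier by 0.6 kcal/mol in the conductor-like model and lowers it by 1.1 kcal/mol in SMD. Toluene lowers the barrier by 0.3 kcal/mol in the conductor-like model and lowers it by 0.7 kcal/mol in SMD: the first counts as about the same as in the gas phase. In the conductor-like model the barrier comes out about the same in acetonitrile and in toluene: 0.3 kcal/mol apart. By charge is meant the IAO charge. The labelled atoms are C5 and C7 of `[CH2:5]=[C:7]=O` and C2 and C9 of `[CH:9]#[C:2]C#N`, and at them C5-C9 and C7-C2 form, C5-C7 drops to a single bond and C2-C9 drops to a double bond. At the transition state the labelled atoms bear 0.11 e less charge, signs aside, than at the reactant end of the path. Take 100 steps computed alike whose labelled atoms bear over 0.10 e less charge, signs aside, at the transition state: acetonitrile in the conductor-like model lowers the barrier in 31 of them, leaves it about the same in 35 and raises it in 34; this step is among the 31 with the lower barrier; in SMD acetonitrile lowers this step's barrier.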